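How hard is this step, and what do its bonds look like at the transition state: `C1CC(/C(=C\[C@@H](CCCCCC)[OH:5])C1)=O.C1CCCN1c1cc[n+:2](cc1)[C:1](=O)C(C)C.CC(C([O-:7])=O)C>>O=[C:1](C(C)C)[O:5][C@H](CCCCCC)/C=C1\C(CCC1)=O.[OH:7]C(=O)C(C)C.C1N(c2cc[n:2]cc2)CCC1`?

The forecaster pictured a single transition state with a tetrahedral-like carbon at C1. The forecaster had the drawings, the bonds that change, the method and what was asked, and no number.

Look with that in mind at what the drawing holds. The substrate carries the hydroxyl group with O5 and H5. C1 is the carbonyl carbon of the isobutyryl pyrrolidinopyridinium, joined to the ring nitrogen N2. O7 belongs to the isobutyrate. The step is an acyl transfer from an acyl pyridinium ion to an alcohol, with a carboxylate taking the proton.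

So how much should the step cost? The forecaster expected the reactants to be a tightly bound ion pair, strongly stabilised by the attraction of the charges. It reasoned that the charges would stay close throughout, so that no separation penalty would arise. The pyridinium should be a very strong acylating agent, but the forecaster thought the pyrrolidine ring would soften this by stabilising the cation. The forecaster reasoned that the isopropyl group next to C1 and the secondary alcohol would hinder the approach to the carbonyl. The cost was expected to lie mainly in reorganising the ion pair and pyramidalising C1.

What about the bonds at the transition state? The forecaster reasoned that the isobutyrate would be strong enough to pull the proton substantially while O5 bonded to C1. It expected O5-H5 to be clearly stretched, with H5 moved toward O7 but short of full transfer. The departing pyridine should be a good leaving group, and the tetrahedral adduct should be barely stable in these surroundings. The forecaster concluded that C1-N2 should be elongated well beyond its normal length.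

Now for the calculation.

Energies and geometries were obtained with a neural network potential named OrbMol v2. The potential imitates ωB97M-V with def2-TZVPD. A small network taught on like steps at the potential's target DFT level adjusted the electronic energies and left the geometries unchanged.

Values are gas-phase electronic energy, counted from the minimum on the reactant side; in that minimum the molecules form a single complex.

For this step the energy comes out as an activation barrier of 11.1 kcal/mol. The blind guess of 12.0 kcal/mol for the barrier proved 0.9 kcal/mol too high. The balance of the whole step is a -17.0 kcal/mol reaction energy, from one end of the path to the other, the products lying together as one complex. The start is one located arrangement of the partners, in one conformer, which need not be the lowest.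

Next, the bonds, one at a time. The Wiberg bond orders stem from GFN2-xTB.

Two bonds form in this step, O5-C1 and H5-O7. Take the carbon-oxygen one: the saddle point shows O5-C1 measuring 1.88 Å at the transition state, set beside O5-C1 measuring 1.35 Å at the path's product end. Its bond order there is given by O5-C1 with a bond order of 0.40 at the transition state. Now the oxygen that takes the proton: the saddle point has an H5-O7 separation of 1.23 Å at the saddle point, set beside H5-O7 at 0.97 Å at the product end of the path. The matching entry is H5-O7 with a bond order of 0.40 in the transition structure.

Two bonds break as well, C1-N2 and O5-H5. On the side of the pyridine, the saddle point has C1-N2 with a bond order of 0.79. The distances to compare are a C1-N2 distance of 1.45 Å at the path's start and a C1-N2 distance of 1.55 Å at the saddle. The forecast of 1.70 Å for C1-N2 came out 0.15 Å too long.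

That leaves the proton on the alcohol oxygen, where the saddle point has O5-H5 with a bond order of 0.43. Here the two distances are an O5-H5 distance of 1.00 Å in the path's first minimum and an O5-H5 distance of 1.19 Å in the transition structure. The forecast of 1.18 Å for O5-H5 turned out 0.01 Å too short. The electronic energies hold no zero-point energy, while a hydrogen moves in this step. At the end of this path the pyridine has left the carbon; a shallow tetrahedral adduct on the way is not ruled out at the reference level.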